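I look first at what sits on the reacting atoms in `C/[N+:2]([O-:5])=[CH:9]/c1cccc(Cl)c1.FC(F)[C:7]#[CH:3]>>C[N:2]1[O:5][CH:3]=[C:7](C(F)F)[C@@H:9]1c1cccc(Cl)c1`. C9 carries a hydrogen and a meta-chlorophenyl ring. Its neighbour N2 carries a methyl group and O5. On the alkyne, C7 carries the difluoromethyl group. C3 carries a hydrogen. I commit to the bond count now: two bonds must form, C9-C7 and O5-C3. C9-N2 drops to a single bond. In the product, C3 and C7 share a double bond, and the new ring holds five atoms.

The step drawn here, read from left to right, is a 1,3-dipolar cycloaddition of a nitrone to an alkyne.

From these structures alone, what barrier would one guess? The forecaster judged that the two new bonds would form in one transition state. The forecaster reasoned that the difluoromethyl group would lower the alkyne orbitals and would help the nitrone. It thought the alkyne would be stiffer than an alkene, and it expected a barrier above the alkene case for that reason. The forecaster reasoned that trading two pi bonds for two new single bonds would be exothermic. It expected the lost stabilization of the nitrone and the ring double bond to temper that gain.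

Now I need a convention. What follows is electronic energy at ωB97M-V/def2-TZVP on geometries from B3LYP-D3(BJ)/def2-SVP in the gas phase, with each barrier counted from the separated molecules, wherever nothing else is named.

I take a 10.2 kcal/mol barrier at ωB97M-V/def2-TZVP//B3LYP-D3(BJ)/def2-SVP in the gas phase, in electronic energy, above the separated molecules as my anchor. The blind forecast of 15.0 kcal/mol for the barrier in electronic energy above the separated molecules at ωB97M-V/def2-TZVP//B3LYP-D3(BJ)/def2-SVP in the gas phase turned out 4.8 kcal/mol too high.

That is one saddle point, and I can quote it in several ways. Zero-point energy is my next stop, and I note an 11.2 kcal/mol barrier at ωB97M-V/def2-TZVP//B3LYP-D3(BJ)/def2-SVP in the gas phase, in electronic energy with zero-point energy, above the separated molecules. Enthalpy gives a 10.8 kcal/mol barrier at ωB97M-V/def2-TZVP//B3LYP-D3(BJ)/def2-SVP in the gas phase, in enthalpy, above the separated molecules. For free energy I write down a 23.9 kcal/mol barrier at ωB97M-V/def2-TZVP//B3LYP-D3(BJ)/def2-SVP in the gas phase, in free energy (harmonic, 1 atm), above the separated molecules. The low modes come next, and I note a 25.0 kcal/mol barrier at ωB97M-V/def2-TZVP//B3LYP-D3(BJ)/def2-SVP in the gas phase, in free energy (low modes after Grimme, 1 atm), above the separated molecules.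

One choice remains. The standard state names the reference pressure or concentration at which each species enters a free energy, and for dissolved species it is a fixed molar concentration. On that footing I have a 22.0 kcal/mol barrier at ωB97M-V/def2-TZVP//B3LYP-D3(BJ)/def2-SVP in the gas phase, in free energy (harmonic, 1 M), above the separated molecules. The low-mode version is a 23.1 kcal/mol barrier at ωB97M-V/def2-TZVP//B3LYP-D3(BJ)/def2-SVP in the gas phase, in free energy (low modes after Grimme, 1 M), above the separated molecules.

Now the zero itself. A second count gives a 17.7 kcal/mol barrier at ωB97M-V/def2-TZVP//B3LYP-D3(BJ)/def2-SVP in the gas phase, in electronic energy, above the complex of the two partners. Counted from the complex of the two partners the barrier in electronic energy at B3LYP-D3(BJ)/def2-SVP in the gas phase is 9.7 kcal/mol higher than counted from the separated molecules. The depth of the complex is no sharp number here: in a double-zeta basis close partners borrow each other's basis functions, and that lowers both the complex and the transition state by a few kcal/mol against the separated molecules. Its free-energy counterpart is a 20.2 kcal/mol barrier at ωB97M-V/def2-TZVP//B3LYP-D3(BJ)/def2-SVP in the gas phase, in free energy (harmonic, 1 M), above the complex of the two partners.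

Last, I turn to where the step leads. I write down a -52.6 kcal/mol reaction energy at ωB97M-V/def2-TZVP//B3LYP-D3(BJ)/def2-SVP in the gas phase, in electronic energy, between the separate, relaxed molecules of the two sides. The blind forecast of -41.0 kcal/mol for the reaction energy in electronic energy between the separate, relaxed molecules of the two sides at ωB97M-V/def2-TZVP//B3LYP-D3(BJ)/def2-SVP in the gas phase turned out 11.6 kcal/mol too high. The path has a -44.9 kcal/mol reaction energy at ωB97M-V/def2-TZVP//B3LYP-D3(BJ)/def2-SVP in the gas phase, in electronic energy, between the minima at the two ends of the path. The same path has a -41.4 kcal/mol reaction energy at B3LYP-D3(BJ)/def2-SVP in the gas phase, in electronic energy, between the minima at the two ends of the path.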